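I start with the drawn molecules and the groups on their reacting atoms. The diene is `C/[CH:9]=[CH:2]/[CH:8]=[CH2:3]`. C9 carries a methyl group. C3 is a bare methylene end. C2 and C8 are the two inner carbons. The imine is `CC/[CH:7]=[N:5]/C`. C7 carries an ethyl group and N5 carries a methyl group.

Two bonds must form, and the new ring has six atoms. I see two ways to pair the ends. In the meta pairing, C3 joins C7 and C9 joins N5: `C/[CH:9]=[CH:2]/[CH:8]=[CH2:3].CC/[CH:7]=[N:5]/C>>CC[C@H:7]1[CH2:3][CH:8]=[CH:2][C@H:9](C)[N:5]1C`. In the ortho pairing, C9 joins C7 and C3 joins N5: `C/[CH:9]=[CH:2]/[CH:8]=[CH2:3].CC/[CH:7]=[N:5]/C>>CC[C@@H:7]1[C@@H:9](C)[CH:2]=[CH:8][CH2:3][N:5]1C`. Either way C7-N5 drops to a single bond. The drawn diene changes as well: C9-C2 and C3-C8 drop to single bonds, and C8-C2 rises to a double bond. Each pairing comes in an exo and an endo form, which gives four named paths from the same two molecules. Exo meta ends at `CC[C@H]1CC=C[C@H](C)N1C` and endo meta at `CC[C@@H]1CC=C[C@H](C)N1C`. Exo ortho ends at `CC[C@@H]1[C@@H](C)C=CCN1C` and endo ortho at `CC[C@@H]1[C@H](C)C=CCN1C`.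

What should I look for? From these structures the forecaster reasoned that the methyl group on C9 would give C3 the largest donor coefficient of the diene. It reasoned that the imine would have its largest acceptor coefficient on C7. The meta paths should therefore pair the matched atoms. The forecaster expected a poorer orbital match on the ortho paths. It also thought that C9 and C7 would resist bonding with a group on each. The forecaster reasoned that an endo ethyl group would offer no stabilising interaction. Each exo form should therefore have a lower barrier than its endo partner. The endo ortho form should be the worst of the four. The forecaster expected that the barriers would rise from exo meta through endo meta and exo ortho to endo ortho.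

The setting, unless another is named: electronic energy, ωB97M-V/def2-TZVP//B3LYP-D3(BJ)/def2-SVP, the gas phase, with a barrier measured from the separated molecules. On the order of the four paths, the blind forecast that the barriers would rise in the order the exo meta path, the endo meta path, the exo ortho path and the endo ortho path holds as far as the calculation tells them apart: in rising order of the barrier in electronic energy above the separated molecules at ωB97M-V/def2-TZVP//B3LYP-D3(BJ)/def2-SVP in the gas phase: the exo meta path, 23.5 kcal/mol; the exo ortho path, 25.7 kcal/mol, and the endo meta path, 26.1 kcal/mol, about the same; the endo ortho path, 28.2 kcal/mol.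

Now I go to the saddle points themselves. Bond orders are Wiberg bond orders in the IAO basis and charges are IAO charges, at B3LYP-D3(BJ)/def2-SVP. I begin with exo meta. The calculation places there lengths of 2.27 Å for C3-C7 and 2.01 Å for C9-N5 at the transition state of the exo meta path. I turn to exo ortho. That optimised structure has lengths of 2.37 Å for C9-C7 and 1.94 Å for C3-N5 at the transition state of the exo ortho path. Endo meta is next, with lengths of 2.17 Å for C3-C7 and 2.09 Å for C9-N5 at the transition state of the endo meta path. At the transition state of the endo meta path, C9-N5 and C3-C7 are about equally far along. Endo ortho comes out with lengths of 2.21 Å for C9-C7 and 2.04 Å for C3-N5 at the transition state of the endo ortho path.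

Where does each saddle point sit on its path? The transition state of the exo meta path is early, and the transition state of the exo ortho path is early. The transition state of the endo meta path is central, and the transition state of the endo ortho path is central.

I check the two diene ends next. Exo meta carries a charge of -0.32 e on C3 at the transition state of the exo meta path and a charge of -0.01 e on C9. Exo ortho carries a charge of -0.17 e on C3 at the transition state of the exo ortho path and a charge of -0.15 e on C9. Endo meta carries a charge of -0.31 e on C3 at the transition state of the endo meta path and a charge of -0.02 e on C9. Endo ortho carries a charge of -0.19 e on C3 at the transition state of the endo ortho path and a charge of -0.14 e on C9.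

What about the product side? Exo meta has a reaction energy on the exo meta path of -30.9 kcal/mol in electronic energy between the separate, relaxed molecules of the two sides at ωB97M-V/def2-TZVP//B3LYP-D3(BJ)/def2-SVP in the gas phase. Exo ortho has a reaction energy on the exo ortho path of -30.3 kcal/mol in electronic energy between the separate, relaxed molecules of the two sides at ωB97M-V/def2-TZVP//B3LYP-D3(BJ)/def2-SVP in the gas phase. Endo meta has a reaction energy on the endo meta path of -30.1 kcal/mol in electronic energy between the separate, relaxed molecules of the two sides at ωB97M-V/def2-TZVP//B3LYP-D3(BJ)/def2-SVP in the gas phase. Endo ortho has a reaction energy on the endo ortho path of -29.8 kcal/mol in electronic energy between the separate, relaxed molecules of the two sides at ωB97M-V/def2-TZVP//B3LYP-D3(BJ)/def2-SVP in the gas phase.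

I finish with the barriers, pair by pair. For the two meta forms, the barrier in electronic energy above the separated molecules at ωB97M-V/def2-TZVP//B3LYP-D3(BJ)/def2-SVP in the gas phase of the endo meta path lies 2.6 kcal/mol above that of the exo meta path. Across the four paths the calculation spans a range of 4.7 kcal/mol between the lowest and the highest value of the barrier in electronic energy above the separated molecules at ωB97M-V/def2-TZVP//B3LYP-D3(BJ)/def2-SVP in the gas phase in the series. Now I set the two exo forms side by side. The exo meta path is favoured over the exo ortho path, of the paths computed. For that pair, the barrier in electronic energy above the separated molecules at ωB97M-V/def2-TZVP//B3LYP-D3(BJ)/def2-SVP in the gas phase of the exo ortho path lies 2.2 kcal/mol above that of the exo meta path.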